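In `C=[C:5]=[CH2:7].N[CH2:2][CH2:3]O>>C=[CH:5][CH3:7].N/[CH:2]=[CH:3]\O`, the bonds to be made are C7-H3 and C5-H2, and the bonds to be broken are H3-C3 and H2-C2. A class means here the same pattern of bonds that form, break or change their order, between the same elements; its members are steps of two public data sets, computed anew.

The molecule that receives the hydrogens is allene, three carbons in a row joined by two double bonds: C5 is the central carbon, C7 is one terminal methylene carbon, and the other terminal methylene carbon carries no label. The molecule that gives them up is ethanolamine, an open saturated chain of two carbons. C2 bears the amino group, H2 and one further hydrogen; C3 bears the hydroxyl group, H3 and one further hydrogen. The nitrogen and the oxygen keep their own hydrogens, and none of their bonds changes in this step. Both molecules are neutral, and no atom in the drawn structures has a formal charge.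

H3 leaves C3 and ends on C7; H2 leaves C2 and ends on C5. No bond between heavy atoms is made or broken between the two molecules. At the saddle point the reacting atoms form a ring of six atoms: C5, C7, H3, C3, C2 and H2. C3-C2 rises to a double bond, and C7-C5 drops to a single bond.

The products are propene and an amino enol. In propene, C7 is a methyl carbon holding the former H3, and C5 bears the former H2 and keeps its double bond to the unlabelled methylene carbon. In the other product, the new double bond joins C2, with its amino group, and C3, with its hydroxyl group, and these two groups are drawn on the same side of it.

Gas phase, electronic energies, barriers from the separated molecules; the geometries come from B3LYP-D3(BJ)/def2-SVP. -4.9 kcal/mol: by so much this step's barrier moves from B3LYP/def2-SVP, 45.0 kcal/mol, to B3LYP-D3(BJ)/def2-SVP, 40.1 kcal/mol. For that change the class's median is -5.7 kcal/mol over 71 steps computed alike; eight of ten lie between -6.9 kcal/mol and -4.7 kcal/mol; this step lies inside that span. The barrier at B3LYP/def2-SVP with the class's median added came within 1.2 kcal/mol of the barrier at B3LYP-D3(BJ)/def2-SVP in eight of ten or more of these steps: allow for as much on a next step of the class. This step's own sum, 39.3 kcal/mol, misses its barrier at B3LYP-D3(BJ)/def2-SVP by 0.8 kcal/mol: within the allowance; without the median added the miss is 4.9 kcal/mol; this step is itself among the 71 steps counted.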